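Look at the step as drawn, and take the groups on the reacting atoms to begin with: `C[C@:6]1(CC#N)[CH:7]=[CH:2][S:8]1>>C/[C:6](CC#N)=[CH:7]\[CH:2]=[S:8]`. What sits on C6? A methyl group and a cyanomethyl group, and C6 stands in the ring, bonded to S8 and to C7. And next to it? C7 and C2 each carry one hydrogen, and the ring's double bond joins them. S8 carries nothing beyond its two ring bonds. As drawn, from left to right, this step is a four-electron ring opening of a 2H-thiete. The ring has four members: C6, C7, C2 and S8. Which bonds change? S8-C6 breaks. C7-C6 rises to a double bond, C2-C7 drops to a single bond, and S8-C2 rises to a double bond. What is new in the product? The ring is gone: an open chain ends in S8, which now bears C2 alone, and C6 bears its two groups on a double bond. In the steps of this class one molecule passes through the saddle point; either barrier is a height above the reactant at its lowest located minimum; energies, harmonic frequencies and geometries are from B3LYP-D3(BJ)/def2-SVP, the gas ideal, 1 atm, 298.15 K. Zero-point energy, thermal enthalpy and entropy all change on the way up; the first two changes, and minus the temperature times the third, make the electronic barrier a free energy of activation. For this step the calculation gives 26.2 kcal/mol in electronic energy and 24.4 kcal/mol in free energy: its correction is -1.8 kcal/mol. One molecule keeps its translation and nearly all its rotation: the entropy term alone comes to -0.3 kcal/mol. The class is counted over 106 steps: their median correction is -1.2 kcal/mol, and four in five of them fall between -1.9 kcal/mol and -0.5 kcal/mol; the step told here lies inside that range. An estimate for a further step of the class: its electronic barrier with 1.2 kcal/mol taken off, give or take 0.7 kcal/mol; at least four counted steps in five bear that out. Here: 26.2 kcal/mol less 1.2 kcal/mol leaves 25.0 kcal/mol, against 24.4 kcal/mol computed: 0.6 kcal/mol apart, inside the margin. On the same geometries the more reliable ωB97M-V/def2-TZVP gives this step an electronic barrier of 33.2 kcal/mol.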